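`C/N=[C:3](/N)[N:6](C)[C-:4]=[NH2+]`

Look at the ring of three atoms that the reacting centres C3, C4 and N6 form at the saddle point; every bond that forms or breaks lies in it. Here is the step as a whole: `C/N=[C:3](/N)[N:6](C)[C-:4]=[NH2+]>>C/N=[C:3](N)\[C:4](N)=[N:6]\C`. Read the reactant `C/N=[C:3](/N)[N:6](C)[C-:4]=[NH2+]` with me. N6 carries a methyl group and is bonded both to C3, the guanidine carbon, and to C4, the carbon drawn with a negative charge next to a positively charged nitrogen. What has to happen on the way to `C/N=[C:3](N)\[C:4](N)=[N:6]\C`? C4-C3 forms. C3-N6 breaks. N6 stays on C4, and C4-N6 rises to a double bond, while the bond from C4 to the positively charged nitrogen drops to a single bond. The guanidine carbon thus moves from nitrogen to the neighbouring carbon.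

Now you need an energy, and an energy always belongs to a level. Keep this convention in mind: the level is B3LYP-D3(BJ)/def2-SVP in the gas phase and the energies are given in electronic energy, unless something else is named; a barrier is counted from the minimum at the reactant end of the path. The saddle point and the minima on both sides of it were optimised at that level; each other level is a single point on those geometries. Two questions are open. What does the dispersion term do to the barrier of this step? And what does going to the other level do to it?

Take the dispersion term to begin with: at B3LYP-D3(BJ)/def2-SVP, in electronic energy, the D3(BJ) dispersion term moves the barrier, counted from the minimum at the reactant end of the path, by 0.1 kcal/mol, which counts as about the same. Then the change of level: set against B3LYP-D3(BJ)/def2-SVP, M06-2X/def2-TZVP//B3LYP-D3(BJ)/def2-SVP raises the barrier, counted from the minimum at the reactant end of the path, by 1.2 kcal/mol, both in electronic energy in the gas phase.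

How much energy does the step set free? For the geometry's own level the calculation finds a reaction energy of -24.7 kcal/mol in electronic energy between the minima at the two ends of the path at B3LYP-D3(BJ)/def2-SVP in the gas phase. With the dispersion term left out you get a reaction energy of -25.1 kcal/mol in electronic energy between the minima at the two ends of the path at B3LYP/def2-SVP//B3LYP-D3(BJ)/def2-SVP in the gas phase. The third level yields a reaction energy of -23.2 kcal/mol in electronic energy between the minima at the two ends of the path at M06-2X/def2-TZVP//B3LYP-D3(BJ)/def2-SVP in the gas phase.

How high, then, is the barrier itself? Here are the three values side by side: on the geometries optimised at B3LYP-D3(BJ)/def2-SVP, the saddle point's and those of the minima on both sides, the barrier in electronic energy above the minimum at the reactant end of the path in the gas phase comes to 41.3 kcal/mol at B3LYP-D3(BJ)/def2-SVP, 41.2 kcal/mol at B3LYP/def2-SVP and 42.5 kcal/mol at M06-2X/def2-TZVP.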